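Look at the board with me and read the step from left to right: `CCC(=O)C[N:3](C)C.C[CH2:4][Cl:9]>>CCC(=O)C[N+:3](C)(C)[CH2:4]C.[Cl-:9]`. The forecaster reasoned at once that the ketone carbonyl one carbon removed from N3 would pull electron density away by induction. That pull should leave N3 less nucleophilic than a plain trialkylamine and should push the barrier up a little. The step drawn here, read from left to right, is a Menshutkin reaction (an amine with an alkyl halide). Partner A is `CCC(=O)C[N:3](C)C`, which bears N3, and partner B is `C[CH2:4][Cl:9]`, which bears C4 and Cl9.

Now read the drawing with care. N3 carries two methyl groups and a methylene, and that methylene is joined to the carbonyl carbon, which bears an ethyl group on its other side. C4 is the methylene of the ethyl group in partner B, and it holds Cl9. In this step N3-C4 forms and C4-Cl9 breaks, so the nitrogen ends up with four carbon neighbours and a formal positive charge, while Cl9 leaves as the anion.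

What else went into the forecast? The forecaster judged that backside attack at C4 should be open but less free than at a methyl carbon. It thought that chloride would be a moderate leaving group and poorer than bromide or iodide. It reasoned that a polar medium would stabilise the developing charges and would lower the barrier considerably. The forecaster inferred its figure for the barrier from these points.

And the geometry? The forecaster pictured C4 between N3 and Cl9 with those two atoms nearly in line. It expected C4-Cl9 to be stretched appreciably beyond its normal length. It expected N3-C4 to be still long at that point. The forecaster reasoned that charge separation would arise from neutral molecules and that the step would run only modestly downhill in a polar medium. It concluded that the transition state would be central.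

Now put the forecast aside and turn to the calculation. Start with the frontier orbitals of the separate molecules. The calculation puts the HOMO of partner A at -5.7 eV at B3LYP-D3(BJ)/ma-def2-SVP (with p functions on hydrogen) and the LUMO of partner B at 0.1 eV at B3LYP-D3(BJ)/ma-def2-SVP (with p functions on hydrogen). And what of the two possible pairings? The gap from the HOMO of partner A to the LUMO of partner B at B3LYP-D3(BJ)/ma-def2-SVP (with p functions on hydrogen), 5.8 eV, is smaller than the gap from the HOMO of partner B to the LUMO of partner A at B3LYP-D3(BJ)/ma-def2-SVP (with p functions on hydrogen), 7.4 eV.

What does the route between the two sides look like? The path runs in one stage. Its saddle point has a single imaginary frequency of 408i cm-1 and an angle N3-C4-Cl9 of 159° at the transition state. Which motions make up that mode? N3-C4 makes up 51% of the stretching of the two forming and breaking bonds in the imaginary mode, and C4-Cl9 makes up 49% of the stretching of the two forming and breaking bonds in the imaginary mode.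

Take the carbon-chlorine bond now. In partner B the path opens with C4-Cl9 measuring 1.85 Å at the reactant end of the path. The optimised saddle point has C4-Cl9 measuring 2.33 Å at the transition state. The forecast of 2.40 Å for C4-Cl9 is 0.07 Å longer than the calculated value and counts as a hit.

Then the nitrogen. At the other end of the path, the product holds N3-C4 measuring 1.53 Å at the product end of the path. Back at the saddle point, the structure has N3-C4 measuring 2.31 Å at the transition state. The forecast of 2.10 Å for N3-C4 is 0.21 Å shorter than the calculated value.

How far have the two bonds come at that point? The bond orders are of Wiberg's kind, in the IAO basis and the charges are IAO charges, at B3LYP-D3(BJ)/ma-def2-SVP (with p functions on hydrogen). The saddle point carries an N3-C4 bond order of 0.28 at the transition state and a C4-Cl9 bond order of 0.48. N3-C4 has made 30% of its change in bond order, and C4-Cl9 has made 50% of its change in bond order. The two forming and breaking bonds have made 40% of their change in bond order on average. On the look of the saddle point as a whole, the blind forecast that the transition state would be central does not hold: the transition state is early.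

Where does the charge sit? For the nitrogen, compare N3 with a charge of -0.24 e at the reactant end of the path with N3 with a charge of -0.15 e at the transition state. For the chlorine, compare Cl9 with a charge of -0.21 e at the reactant end of the path with Cl9 with a charge of -0.63 e at the transition state. Now count by molecule: partner A has given up 0.24 e of charge at the transition state, and partner B has taken up 0.24 e of charge at the transition state.

Only now do energies enter. Energies are given in enthalpy at ωB97M-V/def2-TZVP//B3LYP-D3(BJ)/ma-def2-SVP (with p functions on hydrogen) in a conductor-like polarizable continuum model of acetonitrile, unless something else is named, and a barrier is counted from the separated molecules; the geometries were optimised in that medium too. What does the whole step deliver? You find a reaction energy in enthalpy between the separate, relaxed molecules of the two sides at ωB97M-V/def2-TZVP//B3LYP-D3(BJ)/ma-def2-SVP (with p functions on hydrogen) in a conductor-like polarizable continuum model of acetonitrile that comes to -11.0 kcal/mol.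

How much does the surrounding medium do to the climb? Going from the gas phase to a conductor-like polarizable continuum model of acetonitrile at B3LYP-D3(BJ)/ma-def2-SVP (with p functions on hydrogen), both on the geometries optimised in a conductor-like polarizable continuum model of acetonitrile, in electronic energy, lowers the barrier, counted from the separated molecules, by 9.2 kcal/mol. Two further media are on the board as well. Going from the gas phase to a conductor-like polarizable continuum model of dichloromethane at B3LYP-D3(BJ)/ma-def2-SVP (with p functions on hydrogen), both on the geometries optimised in a conductor-like polarizable continuum model of acetonitrile, in electronic energy, lowers the barrier, counted from the separated molecules, by 8.1 kcal/mol. Going from the gas phase to a conductor-like polarizable continuum model of water at B3LYP-D3(BJ)/ma-def2-SVP (with p functions on hydrogen), both on the geometries optimised in a conductor-like polarizable continuum model of acetonitrile, in electronic energy, lowers the barrier, counted from the separated molecules, by 9.4 kcal/mol.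

That leaves the question you have been waiting for: how high is the barrier itself? The barrier in enthalpy above the separated molecules in a conductor-like polarizable continuum model of acetonitrile, always with the saddle point and the minima on both sides as optimised at B3LYP-D3(BJ)/ma-def2-SVP (with p functions on hydrogen), comes to 10.9 kcal/mol at B3LYP-D3(BJ)/ma-def2-SVP (with p functions on hydrogen), 13.6 kcal/mol at B3LYP-D3(BJ)/def2-TZVP, 17.4 kcal/mol at PBE0-D3(BJ)/def2-TZVP, 18.5 kcal/mol at ωB97X-D/def2-TZVP and 18.7 kcal/mol at ωB97M-V/def2-TZVP. The blind forecast of 23.0 kcal/mol for the barrier in enthalpy above the separated molecules at ωB97M-V/def2-TZVP//B3LYP-D3(BJ)/ma-def2-SVP (with p functions on hydrogen) in a conductor-like polarizable continuum model of acetonitrile lies 4.3 kcal/mol over the calculated value.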